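The vinyl member: `C=C[C:9]#[N+:3][O-:8].C/[N:5]=[CH:1]/CC(F)F>>C=C[C:9]1=[N:3][O:8][C@H:1](CC(F)F)[N:5]1C`. The chloro member: `Cl[C:9]#[N+:3][O-:8].C/[N:5]=[CH:1]/CC(F)F>>C[N:5]1[C:9](Cl)=[N:3][O:8][C@@H:1]1CC(F)F`.

The pair shown is made of two reactions of a single class: from left to right as drawn, a 1,3-dipolar cycloaddition of a nitrile oxide to an imine each time.

Single change between the two structures: the group on C9, a vinyl group in the vinyl member and a chlorine atom in the chloro member. The imine partner is the same molecule in both. Left-hand side, each member: two separate molecules. One is the nitrile oxide, a chain of C9, N3 and O8 with a triple bond C9-N3, a formal plus on N3 and a formal minus on O8. The other is the imine, with a methyl group on N5, a double bond N5-C1 and a difluoroethyl group on C1. Right-hand side, each member: one neutral molecule with a ring of five atoms, running C9, N3, O8, C1, N5. Two bonds form, C9-N5 and O8-C1. Neither reaction loses a link between two atoms outright: C9-N3 drops to a double bond, and N5-C1 drops to a single bond. The formal charges on N3 and O8 are gone. The changed group sits directly on C9, an atom whose bonds change, on both sides: on the end carbon of the nitrile oxide on the left, on the ring carbon bonded to N3 and N5 on the right.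

A difference of 1.0 kcal/mol or less is too close to call; above that, the lower reaction energy is the more negative or less positive one; only the medium changes; the reaction energies stay electronic and at B3LYP-D3(BJ)/def2-SVP; reactants and products keep their gas-phase structures, and the solvent model is applied to these in a single-point calculation; both reaction energies are defined alike: the difference between the separate, relaxed molecules of the two sides, with the left-hand side subtracted.

In the gas phase the vinyl member shows a reaction energy of -40.1 kcal/mol, the chloro member one of -51.8 kcal/mol; the two differ by 11.7 kcal/mol, with the chloro member the lower.

The reaction energies in a conductor-like polarizable continuum model of toluene are -40.2 kcal/mol (the vinyl member) and -51.9 kcal/mol (the chloro member); the two differ by 11.7 kcal/mol, with the chloro member the lower.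

The difference, the chloro member's reaction energy less the vinyl member's, is what a formal exchange would cost or give: the chloro member's reaction forwards together with the vinyl member's backwards.

The shifts from the gas phase to the conductor-like model of toluene are -0.1 kcal/mol (the vinyl member) and -0.1 kcal/mol (the chloro member): the difference stays at -11.7 kcal/mol, the same to the tenth.

For 79 pairs from 66 reactions of the class, a reaction energy shifts by 0.4 kcal/mol in the median, a difference by 0.4 kcal/mol (sizes only); eight in ten differences change by 0.8 kcal/mol at most; ranking is possible in the gas phase for 66 pairs: in the conductor-like model of toluene the ranking comes out the same in 65, opposite in none, too close to call in 1; that count includes this pair.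

On a further pair from this class, take the difference as it stands in the gas phase and use that value in the conductor-like model of toluene: eight pairs out of ten stay within 0.8 kcal/mol; the lower member stays the lower in 65 of 66 pairs that can be ranked; for a single reaction energy the median shift, 0.4 kcal/mol, is not above the 0.4 kcal/mol by which a difference changes; what is measured is the change of medium, not the error of the continuum model.

In this pair the difference is the same to the tenth at both settings, within the rule's 0.8 kcal/mol; in the gas phase as in the conductor-like model of toluene, the lower reaction energy belongs to the chloro member.

How often such an estimate holds was counted on some computed cases of the class; for further cases it may hold less often.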